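In `C/[N:2]=[C:8](\C)[CH-:6][N+:1]#[C:4]C(F)F>>C[n:2]1[c:8](C)[cH:6][n:1][c:4]1C(F)F`, methyl groups sit on N2 and on C8, and a difluoromethyl group sits on C4. C6, next to C8, carries one hydrogen and the formal negative charge. N1, between C6 and C4, carries the formal positive charge and bears no group of its own.

The step drawn here, read from left to right, is a ring closure of a C-imidoyl nitrile ylide to an imidazole.

What is the reactant as drawn? It is an open chain that runs through N2, C8, C6, N1 and C4. N2 is double-bonded to C8, C8 is single-bonded to C6, C6 is single-bonded to N1, and N1 is triple-bonded to C4. The two ends of this chain, N2 and C4, share no bond in the reactant.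

Which bond is new? C4-N2 forms, and this joins the two ends of the chain. No bond breaks in the structures as drawn, and the methyl groups and the difluoromethyl group stay on the atoms that carry them.

What becomes of the bonds already present in the chain? C6-C8, drawn single in the reactant, gains double-bond character. C8-N2, a double bond in the reactant, and C4-N1, a triple bond there, both stand as ring bonds in the product, each with its order reduced.

What is new in the product? It is an imidazole, with a five-membered ring that holds two nitrogen atoms. N2 now bears its methyl group and two ring bonds, C4 stands between two ring nitrogens with its difluoromethyl group, and the formal charges on C6 and N1 are gone.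

Barriers from the reactant at its lowest located minimum, in electronic energy, in the gas phase, on geometries optimised at B3LYP-D3(BJ)/def2-SVP.

This step's barrier reads 3.2 kcal/mol at B3LYP/def2-SVP and 2.4 kcal/mol at B3LYP-D3(BJ)/def2-SVP, a move by -0.8 kcal/mol. Its class, 43 steps computed alike, has a median of -0.9 kcal/mol for that change, with eight of ten from -1.2 kcal/mol to 0.0 kcal/mol: this step lies inside that span. The barrier at B3LYP/def2-SVP with the class's median added came within 0.9 kcal/mol of the barrier at B3LYP-D3(BJ)/def2-SVP in eight of ten or more of these steps: allow for as much on a next step of the class. For this step the sum is 2.3 kcal/mol and the barrier at B3LYP-D3(BJ)/def2-SVP 2.4 kcal/mol: 0.1 kcal/mol apart, within the allowance; taken as it is, the barrier at B3LYP/def2-SVP misses that at B3LYP-D3(BJ)/def2-SVP by 0.8 kcal/mol; this step is one of the 43 steps counted.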